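`C/N=[C:8](/C)[C:2](=[C:5](C)C)[NH2:6]`

What sits on the atoms that react? C2 carries the amino group, N6, and a double bond to C5. C5 carries two methyl groups. C8 is bonded to C2 and bears a methyl group, and a double bond joins it to a nitrogen that has a methyl group of its own. Neither side of the reaction has a ring. The reaction as drawn is `C/N=[C:8](/C)[C:2](=[C:5](C)C)[NH2:6]>>C/N=[C:8](/C)[C:5](C)(C)[C-:2]=[NH2+:6]`.

What has to change to get from one side to the other? C8-C5 forms and C2-C8 breaks, so C8 moves from C2 to C5 and takes its methyl group and its imine nitrogen along. C2-N6 rises to a double bond and C2-C5 drops to a single bond. On the right C5 has four carbon neighbours and C2 has two bonded neighbours. The right side is drawn with a negative charge on C2 and a positive charge on N6, and these two cancel.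

That much the drawing settles. It gives no height for the path, no place for its top and no sequence for the two bonds, and on those there is at this stage only expectation.

The forecaster reasoned that the shift would be strongly uphill. A double bond and its conjugation would be given up, and a divalent carbon would be left with the amino nitrogen as its one support. The barrier was expected to lie above the reaction energy. The forecaster pictured one concerted transition state with C8 bridged over C2 and C5, and it expected no intermediate. Such an uphill step should have a late transition state that would resemble the product. The forecaster expected C8 to tilt toward C5 so that C8-C5 would begin to form while C2-C8 was still substantially present. C2-C8 would then be released in the final approach.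

Which energy is meant from here on, and which bond order? The level is B3LYP-D3(BJ)/def2-SVP in the gas phase and the energies are given in electronic energy, unless something else is named; a barrier is counted from the minimum at the reactant end of the path. By bond order is meant the Wiberg bond order in the IAO basis, by charge the IAO charge.

Two distances have to be watched: C8-C5 and C2-C8, each with its bond order. Where do the atoms stand on the climb? At 26% of the stretch of the path in which the bonds change the electronic energy at B3LYP-D3(BJ)/def2-SVP in the gas phase is 54.9 kcal/mol above the minimum at the reactant end of the path, with C8-C5 at 2.04 Å (bond order 0.24), C2-C8 at 1.64 Å (0.82).

The top of the path is the next thing to locate. Two things have to be known about it, its place and its height. Where does it lie? The transition state comes at 49% of the stretch of the path in which the bonds change. And how high is it? The climb comes out as a 63.7 kcal/mol barrier in electronic energy above the minimum at the reactant end of the path at B3LYP-D3(BJ)/def2-SVP in the gas phase. Beside it stands a 64.2 kcal/mol barrier in electronic energy above the minimum at the reactant end of the path at ωB97M-V/def2-TZVP//B3LYP-D3(BJ)/def2-SVP in the gas phase.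

The blind forecast of 55.0 kcal/mol for the barrier in electronic energy above the minimum at the reactant end of the path at B3LYP-D3(BJ)/def2-SVP in the gas phase came out 8.7 kcal/mol too low. Then the position of the saddle point. The blind forecast that the transition state would be late does not hold: judged by how far the bond changes have come, the transition state is central.

What of the two bonds that carry the shift, taken one at a time? C8-C5 reaches half of its change at 45% of the stretch of the path in which the bonds change, and C2-C8 reaches half of its change at 51% of that stretch. The blind forecast that C8-C5 would change before C2-C8 along the path has the numbers leaning in its favour: they put C8-C5 ahead, though not by enough on every measure for a firm call.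

How many stages does the path pass through? The forecast that the path would run in one stage holds: along the path the bonds change in one stage.

One doubt remains: does the path stop where the bonds stop changing? The same two bonds at the far end of that stretch are the place to inspect. At 100% of the stretch of the path in which the bonds change the electronic energy at B3LYP-D3(BJ)/def2-SVP in the gas phase is 46.4 kcal/mol above the minimum at the reactant end of the path, with C8-C5 at 1.58 Å (bond order 0.89), C2-C8 at 2.25 Å (0.07). At 100% of that stretch the path is not yet at its end: the energy there lies 7.6 kcal/mol above the minimum at the product end of the path. The calculation gives a 38.8 kcal/mol reaction energy in electronic energy between the minima at the two ends of the path at B3LYP-D3(BJ)/def2-SVP in the gas phase.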